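What stands on the reacting atoms? In the diene `N#C/[CH:6]=[CH:3]/[CH:1]=[CH2:8]` a cyano group sits on C6, while C8 is a bare methylene end. In the partner `O=C(C(F)(F)F)[CH:5]=[CH2:9]` the trifluoromethyl ketone group sits on C5, and C9 is again a methylene end. Two new bonds must close, C8-C5 and C6-C9. In the drawn product `N#C[C@@H:6]1[CH:3]=[CH:1][CH2:8][C@H:5](C(=O)C(F)(F)F)[CH2:9]1` C1-C3 rises to a double bond, while C8-C1, C3-C6 and C5-C9 each drop to a single bond. At the transition state the reacting atoms form a ring of six atoms, and its shape is endo, with the ketone carbonyl group s-cis to the C5-C9 double bond.

How high would one put the climb from the structures alone? The forecaster reasoned that both groups pull electrons, so that it thought the two partners poorly complementary. It reasoned that the alkene partner would be reactive by itself but that the diene would be a poorer partner than a plain one. The forecaster judged that joining C6 to C9 should be the costlier way of orienting the two. It thought the endo, s-cis arrangement would win some of this back. For the reaction energy the forecaster argued that trading two pi bonds for two sigma bonds should release much energy, and that the lost conjugation of the cyano group would cost something.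

Before any number, what has to be known is what it counts: energies are given in electronic energy at ωB97M-V/def2-TZVP//B3LYP-D3(BJ)/def2-SVP in the gas phase, unless something else is named, and a barrier is counted from the separated molecules. The saddle point then stands at a 14.9 kcal/mol barrier in electronic energy above the separated molecules at ωB97M-V/def2-TZVP//B3LYP-D3(BJ)/def2-SVP in the gas phase. The blind forecast of 17.0 kcal/mol for the barrier in electronic energy above the separated molecules at ωB97M-V/def2-TZVP//B3LYP-D3(BJ)/def2-SVP in the gas phase came out 2.1 kcal/mol too high. On the product side the calculation finds a -43.1 kcal/mol reaction energy in electronic energy between the separate, relaxed molecules of the two sides at ωB97M-V/def2-TZVP//B3LYP-D3(BJ)/def2-SVP in the gas phase. As to that quantity, the blind forecast of -38.0 kcal/mol for the reaction energy in electronic energy between the separate, relaxed molecules of the two sides at ωB97M-V/def2-TZVP//B3LYP-D3(BJ)/def2-SVP in the gas phase came out 5.1 kcal/mol too high.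

Is that barrier the only number this saddle point can carry? On the same geometries, the barrier in electronic energy above the separated molecules in the gas phase, always with the saddle point and the minima on both sides as optimised at B3LYP-D3(BJ)/def2-SVP, comes to 8.5 kcal/mol at B3LYP-D3(BJ)/def2-SVP, 8.2 kcal/mol at B3LYP-D3(BJ)/6-31G(d), 10.4 kcal/mol at M06-2X/6-31G(d) and 14.9 kcal/mol at ωB97M-V/def2-TZVP. Against the geometry's own level, going from B3LYP-D3(BJ)/def2-SVP to B3LYP-D3(BJ)/6-31G(d)//B3LYP-D3(BJ)/def2-SVP, in electronic energy in the gas phase, moves the barrier, counted from the separated molecules, by 0.3 kcal/mol, which counts as about the same. For the other functional, going from B3LYP-D3(BJ)/def2-SVP to M06-2X/6-31G(d)//B3LYP-D3(BJ)/def2-SVP, in electronic energy in the gas phase, raises the barrier, counted from the separated molecules, by 1.9 kcal/mol.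

What does a medium do? For toluene, going from the gas phase to a conductor-like polarizable continuum model of toluene at B3LYP-D3(BJ)/def2-SVP, in electronic energy, moves the barrier, counted from the separated molecules, by 0.1 kcal/mol, which counts as about the same, and going from the gas phase to the SMD (solvation model based on density) continuum model of toluene at B3LYP-D3(BJ)/def2-SVP, in electronic energy, moves the barrier, counted from the separated molecules, by 0.2 kcal/mol, which counts as about the same. For acetonitrile, going from the gas phase to a conductor-like polarizable continuum model of acetonitrile at B3LYP-D3(BJ)/def2-SVP, in electronic energy, moves the barrier, counted from the separated molecules, by 0.3 kcal/mol, which counts as about the same, and going from the gas phase to the SMD (solvation model based on density) continuum model of acetonitrile at B3LYP-D3(BJ)/def2-SVP, in electronic energy, moves the barrier, counted from the separated molecules, by 0.9 kcal/mol, which counts as about the same.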